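Look at the step as drawn: `CC1(C)c2nc(C(=O)NCc3ccc(F)cc3)c(O)c(=O)n2CCC[N:1]1CCC[CH2:2][Br:7]>>CC1(C)c2nc(C(=O)NCc3ccc(F)cc3)c(O)c(=O)n2CCC[N+:1]12CCC[CH2:2]2.[Br-:7]`. What sits on the reacting atoms? N1 is a tertiary amine nitrogen with three carbons on it. One of them carries two methyl groups and joins N1 to the ring that holds the hydroxyl group and the amide. The second is a methylene of the three-carbon link inside the ring. The third opens the chain, and three methylene groups separate N1 from C2. The ring that carries the two methyl groups has seven atoms. Besides Br7, C2 carries two hydrogens and the next methylene of the chain.

The reaction is a ring closure in which an amine displaces bromide from its own chain.

Which bonds change? N1-C2 forms and C2-Br7 breaks. The new ring in the product has five atoms. In the product N1 bears four carbons and a formal positive charge, and bromide stands apart as an anion.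

What are the lengths? For the bond that breaks, the optimised structure has C2-Br7 at 1.95 Å at the reactant end of the path. And at the saddle point? The calculation has 1.98 Å for N1-C2 and 2.53 Å for C2-Br7 at the transition state. The new bond comes to N1-C2 at 1.52 Å at the product end of the path.

Now note that GFN2-xTB supplied the Wiberg bond orders. How far has each bond changed at the saddle point? You find a bond order of 0.37 for N1-C2 at the transition state and a bond order of 0.52 for C2-Br7.

Now to the energies, where read free energy (298 K, 1 atm, low modes after Grimme), gas phase, counted from the minimum at the reactant end of the path, save where noted. The source of geometries and energies is the neural network potential OrbMol v2. How high is the climb? The computed step has a barrier that comes to 29.3 kcal/mol. And where does the step finish? Its balance is a reaction energy of 9.3 kcal/mol between the minima at the two ends of the path, where the products lie together as an ion pair. Only one starting conformer was followed. The potential's training target was ωB97M-V/def2-TZVPD, which it reproduces approximately. The uphill reaction energy belongs to the gas phase. A polar solvent stabilises the ammonium and bromide ions, and there such a ring closure runs downhill.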